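`CC[C@]1(C(=O)OC)C[C@@H:9]2[N:2]=[N:3][C@H:8]1[CH:6]=[N:7]2>>CC[C@]1(C(=O)OC)C[CH:9]=[N:7][CH:6]=[CH:8]1.[N:3]#[N:2]`

`COC[C@@]1(C(=O)OC)C[C@H:9]2[N:2]=[N:3][C@@H:8]1[CH:6]=[N:7]2>>COC[C@@]1(C(=O)OC)C[CH:9]=[N:7][CH:6]=[CH:8]1.[N:3]#[N:2]`

The two reactions drawn here belong to one class: read from left to right, each is a retro-Diels-Alder loss of dinitrogen from the bridged adduct of an azine and an alkene or allene.

Both the ethyl member and the methoxymethyl member start from a bridged bicycle with C8 and C9 as its bridgeheads, and three two-atom bridges span these two carbons. In one bridge, N3 and N2 are joined by a double bond, with N3 on C8 and N2 on C9. In another, C6 and N7 are joined by a double bond, with C6 on C8 and N7 on C9. The remaining bridge is saturated: a quaternary carbon stands on C8 and a ring methylene on C9. In both members, C8-N3 and N2-C9 break, and no bond forms between new partners. N3-N2 rises to a triple bond, C8-C6 and C9-N7 each rise to a double bond, and N7-C6 drops to a single bond.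

The quaternary carbon carries a methyl ester in both members. The one group that is changed stands on this same carbon: an ethyl group in the ethyl member, a methoxymethyl group in the methoxymethyl member. Each is attached through a methylene carbon, and a methoxy unit takes the place of the terminal methyl. Neither group sits on a reacting atom; the carbon that bears it is next to C8, and the ring methylene separates it from C9.

Each reaction gives dinitrogen, from N2 and N3, and a six-membered ring of C8, C6, N7, C9, the ring methylene and the quaternary carbon, with the ester and the varied group still in place.

The energies at both levels rest on the geometries optimised at B3LYP-D3(BJ)/def2-SVP; two barriers that lie 1.0 kcal/mol or less apart count as too close to call; the numbers compared are electronic energies in the gas phase; the two barriers have the same kind of zero: the reactant at its lowest located minimum.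

At B3LYP-D3(BJ)/def2-SVP one finds a barrier of 8.1 kcal/mol for the ethyl member and of 9.8 kcal/mol for the methoxymethyl member; the gap is 1.7 kcal/mol, and the lower barrier is the ethyl member's.

At B3LYP-D3(BJ)/def2-TZVP, the ethyl member has a barrier of 6.7 kcal/mol and the methoxymethyl member one of 9.0 kcal/mol; the gap is 2.3 kcal/mol, and the lower barrier is the ethyl member's.

Going from B3LYP-D3(BJ)/def2-SVP to B3LYP-D3(BJ)/def2-TZVP, the barrier of the ethyl member moves by -1.4 kcal/mol, that of the methoxymethyl member by -0.8 kcal/mol: the gap (the methoxymethyl member's barrier less the ethyl member's) goes from +1.7 kcal/mol to +2.3 kcal/mol and so moves by 0.6 kcal/mol.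

Over 416 counted pairs, made of 385 reactions of this class, the median size of a barrier's move is 1.3 kcal/mol, that of a gap's move 0.1 kcal/mol; 0.3 kcal/mol or less is the move of eight gaps in ten; the order that is called at B3LYP-D3(BJ)/def2-SVP, in 71 pairs, stands at B3LYP-D3(BJ)/def2-TZVP in 55, is turned round in none and is too close to call in 16; the class's count takes in this pair too.

If a further pair of this class is in question, carry the gap over from B3LYP-D3(BJ)/def2-SVP to B3LYP-D3(BJ)/def2-TZVP unchanged and allow 0.3 kcal/mol, which covers eight cases of ten; a barrier by itself moves by 1.3 kcal/mol in the median, at least twice as far as a gap (0.1 kcal/mol); the 0.3 kcal/mol comes from the spread of the gaps' moves and says nothing of the error of either level.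

Here the gap moves by 0.6 kcal/mol, which is beyond the allowance of 0.3 kcal/mol; the pair's order holds: the ethyl member has the lower barrier at B3LYP-D3(BJ)/def2-SVP and at B3LYP-D3(BJ)/def2-TZVP.

How often such an estimate holds was counted on some computed cases of the class; for further cases it may hold less often.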